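Question: for the reaction `C[CH:9](C)[CH2:3][NH2:6].N[NH:8][N:4]=[CH2:1]>>C[CH2:9]C.[NH:6]=[CH2:3].[NH2+]=[N:8][NH:4][CH2-:1]`, what did a forecast made from the structures alone say about the barrier, the two distances to the hydrogen H8 and the position of the transition state, and what does the calculation give for each?

The forecaster could see the two reactants, `C[CH:9](C)[CH2:3][NH2:6]` and `N[NH:8][N:4]=[CH2:1]`, the three products `C[CH2:9]C`, `[NH:6]=[CH2:3]` and `[NH2+]=[N:8][NH:4][CH2-:1]`, and the bonds that change. It could see no length, no bond order and no energy. Read off the drawing, N6-H6, C9-C3 and N8-H8 break, while H6-N4 and C9-H8 form. The reacting atoms C9, C3, N6, H6, N4, N8 and H8 make up a ring of seven atoms at the transition state. The third product is drawn with a formal negative charge on C1 and a formal positive charge on its terminal nitrogen.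

The forecaster reasoned that the barrier should be high because an unactivated carbon-carbon bond is cleaved at a saturated secondary carbon. It argued that C9 must accept a hydrogen as it departs, and that only two methyl groups would stabilise whatever character develops there. The forecaster assumed that attraction between the partners would take a small amount off the value. The forecaster thought that the charge-separated product would make the step very costly in energy, so that the transition state should resemble the products. The forecaster pictured H8 in flight between N8 and C9 as the event that would define the saddle point. It expected H8 to be somewhat nearer to C9 in relative terms, with the bond to N8 expected to be the more stretched against its resting length.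

The RGD1 data set gives the saddle point and the energies: electronic energies at B3LYP-D3/TZVP in the gas phase, each side as the set optimised it, each molecule on its own. Ours, on the set's geometries, are the bond orders (Wiberg, IAO basis) and the IAO charges, at B3LYP-D3(BJ)/def2-SVP. The set assigned the saddle point to this reaction with a trained classifier, and it reports no path followed from it at a DFT level.

The geometry comes before the energies. On the carbon side of the hydrogen, the optimised saddle point has C9-H8 measuring 1.32 Å at the transition state. For this distance, the forecast of 1.40 Å for C9-H8 came out 0.08 Å too long, which counts as a hit. On the nitrogen side the same structure shows N8-H8 measuring 1.45 Å. The forecast of 1.35 Å for N8-H8 came out 0.10 Å too short, which counts as a hit. The carbon-carbon bond appears as C9-C3 measuring 2.31 Å, and the second hydrogen sits with N6-H6 measuring 1.05 Å and H6-N4 measuring 1.79 Å.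

How far has each bond come? In shares of the change in bond order, C9-C3 has made 69% of its change in bond order, N8-H8 has made 60% of its change in bond order, and C9-H8 has made 50% of its change in bond order. For the pair around H6, N6-H6 has made 19% of its change in bond order, and H6-N4 has made 16% of its change in bond order. Over all five, the several forming and breaking bonds have made 43% of their change in bond order on average. On the position of the saddle point: the blind forecast that the transition state would be late does not hold: this is a central transition state.

Now the energies. The three products lie at a reaction energy of 36.1 kcal/mol. The back reaction faces a 29.8 kcal/mol reverse barrier above the separate products. In the forward direction the calculation finds a 65.9 kcal/mol barrier above the separate reactants. As to that height, the blind forecast of 88.0 kcal/mol for the barrier came out 22.1 kcal/mol too high. A second calculation, at the more reliable ωB97M-V/def2-TZVP//B3LYP-D3(BJ)/def2-SVP and with each molecule at its lowest located minimum, gives this step a forward barrier of 76.2 kcal/mol and a reaction energy of +41.8 kcal/mol.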